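Bonds in `CC(C)[C@H]1[C@H](C)[C@H:2]2[CH:5]=[CH:6][C@@H:1]1[C:8](=O)[O:9]2>>O=[C:8]=[O:9].CC(C)[C@H]1[C@H](C)[CH:2]=[CH:5][CH:6]=[CH:1]1`: none to make between atoms that start apart, two to break, C1-C8 and C2-O9. As drawn, from left to right, this step is a retro-Diels-Alder loss of carbon dioxide from the bicyclic adduct of a 2-pyrone and an alkene. The reactant has two bridgehead carbons, C1 and C2, each with one hydrogen, and three two-atom bridges between them, which gives three six-membered rings. One bridge is the alkene pair, C6 on C1 and C5 on C2. Another is the ester group, with its carbonyl carbon C8 on C1 and its ring oxygen O9 on C2. The remaining bridge is two saturated carbons, each with one hydrogen: the one on C1 carries an isopropyl group, the one on C2 a methyl group. The ester bridge ends up as carbon dioxide: O9-C8 rises to a double bond, and C8 now bears two double bonds to oxygen. What is new in the other product is a conjugated diene in the six-membered carbon ring: C1-C6 rises to a double bond, C5-C2 rises to a double bond, and C6-C5 drops to a single bond. C1 and C2 now bear one hydrogen and one double bond each. In this class one molecule passes through the saddle point; level, geometries and harmonic frequencies: B3LYP-D3(BJ)/def2-SVP; an ideal gas, 298.15 K, 1 atm; barriers count from the reactant at its lowest located minimum. Three terms lead from the electronic barrier to the free energy of activation: zero-point energy, thermal enthalpy, and minus the temperature times the entropy, each as a change. In electronic energy the barrier is 31.7 kcal/mol, in free energy 28.7 kcal/mol: this step's correction comes to -3.0 kcal/mol. By itself the entropy term is -0.8 kcal/mol: on one molecule's way to the saddle point, translation and nearly all rotation stay as they were. -3.0 kcal/mol is the median correction over 244 of the class's steps, and -3.5 kcal/mol to -2.6 kcal/mol holds four in five of them; the step told here lies inside that range. An estimate for a further step of the class: its electronic barrier with 3.0 kcal/mol taken off, give or take 0.5 kcal/mol; at least four counted steps in five bear that out. Here: 28.7 kcal/mol with the median correction, 28.7 kcal/mol by the calculation: 0.0 kcal/mol apart, inside the margin. With the geometries unchanged, a better level, ωB97M-V/def2-TZVP, gives this step an electronic barrier of 39.0 kcal/mol.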